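Student: For `CC(C)[CH2:7][C:6]1([N+:3](=[O:9])[O-:2])CCC1>>CC(C)[CH:7]=[C:6]1CCC1.[N:3](=[O:9])[OH:2]`, how high is the barrier, and how much does that number differ from one level of theory to the next?

Tutor: Begin with the bonds. H7-O2 has to form, while H7-C7 and C6-N3 have to break. Now look at the reactant, `CC(C)[CH2:7][C:6]1([N+:3](=[O:9])[O-:2])CCC1`. C6 belongs to a ring of four carbons and carries the nitro group through N3. C7 is joined to C6 and bears H7 and the isopropyl group. O2 is the nitro oxygen with the formal negative charge, and N3 has the formal positive charge. H7 has to pass from C7 to O2. C7-C6 rises to a double bond. The two products are `CC(C)[CH:7]=[C:6]1CCC1` and `[O:9]=[N:3][OH:2]`, and N3 leaves with O2, O9 and H7.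

As drawn, from left to right, this step is a five-centre loss of nitrous acid from a nitroalkane.

The saddle point of this step and the minima on both sides were optimised at B3LYP-D3(BJ)/def2-SVP. Every other level we come to is a single point on those geometries. So two questions stand open. How high does the saddle point stand above the reactant? And what does each level give for that height and for the energy between the two sides?

What follows is electronic energy at B3LYP-D3(BJ)/def2-SVP in the gas phase, with each barrier counted from the reactant at its lowest located minimum, wherever nothing else is named. On those structures, the step has a 44.3 kcal/mol barrier at B3LYP-D3(BJ)/def2-SVP in the gas phase, in electronic energy, above the reactant at its lowest located minimum. Between reactant and products, the calculation finds a reaction energy of 29.3 kcal/mol at B3LYP-D3(BJ)/def2-SVP in the gas phase, in electronic energy, between the separate, relaxed molecules of the two sides.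

Let us change the basis set and look at B3LYP-D3(BJ)/6-31G(d). The step here has a 45.7 kcal/mol barrier at B3LYP-D3(BJ)/6-31G(d)//B3LYP-D3(BJ)/def2-SVP in the gas phase, in electronic energy, above the reactant at its lowest located minimum. The two sides are separated by a reaction energy of 29.0 kcal/mol at B3LYP-D3(BJ)/6-31G(d)//B3LYP-D3(BJ)/def2-SVP in the gas phase, in electronic energy, between the separate, relaxed molecules of the two sides. Set against the starting level, with B3LYP-D3(BJ)/def2-SVP as the reference, B3LYP-D3(BJ)/6-31G(d)//B3LYP-D3(BJ)/def2-SVP gives a barrier, counted from the reactant at its lowest located minimum, that is 1.4 kcal/mol higher, in electronic energy in the gas phase.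

What does M06-2X/6-31G(d) give, with that same basis set? On those same geometries, the step has a 52.5 kcal/mol barrier at M06-2X/6-31G(d)//B3LYP-D3(BJ)/def2-SVP in the gas phase, in electronic energy, above the reactant at its lowest located minimum. For the two sides, the result is a reaction energy of 30.6 kcal/mol at M06-2X/6-31G(d)//B3LYP-D3(BJ)/def2-SVP in the gas phase, in electronic energy, between the separate, relaxed molecules of the two sides. Written as a shift, with B3LYP-D3(BJ)/def2-SVP as the reference, M06-2X/6-31G(d)//B3LYP-D3(BJ)/def2-SVP gives a barrier, counted from the reactant at its lowest located minimum, that is 8.2 kcal/mol higher, in electronic energy in the gas phase.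

Now take PBE0-D3(BJ)/def2-SVP, which shares its basis set with the level of the geometries. The step comes out with a 47.4 kcal/mol barrier at PBE0-D3(BJ)/def2-SVP//B3LYP-D3(BJ)/def2-SVP in the gas phase, in electronic energy, above the reactant at its lowest located minimum. Reactant and products stand apart by a reaction energy of 34.2 kcal/mol at PBE0-D3(BJ)/def2-SVP//B3LYP-D3(BJ)/def2-SVP in the gas phase, in electronic energy, between the separate, relaxed molecules of the two sides. As a shift, with B3LYP-D3(BJ)/def2-SVP as the reference, PBE0-D3(BJ)/def2-SVP//B3LYP-D3(BJ)/def2-SVP gives a barrier, counted from the reactant at its lowest located minimum, that is 3.1 kcal/mol higher, in electronic energy in the gas phase.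

What remains is the change of basis set within that family, to PBE0-D3(BJ)/def2-TZVP. The saddle point there carries a 45.5 kcal/mol barrier at PBE0-D3(BJ)/def2-TZVP//B3LYP-D3(BJ)/def2-SVP in the gas phase, in electronic energy, above the reactant at its lowest located minimum. The two sides show a reaction energy of 28.0 kcal/mol at PBE0-D3(BJ)/def2-TZVP//B3LYP-D3(BJ)/def2-SVP in the gas phase, in electronic energy, between the separate, relaxed molecules of the two sides. For this pair of levels, with B3LYP-D3(BJ)/def2-SVP as the reference, PBE0-D3(BJ)/def2-TZVP//B3LYP-D3(BJ)/def2-SVP gives a barrier, counted from the reactant at its lowest located minimum, that is 1.2 kcal/mol higher, in electronic energy in the gas phase.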